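`C/[N:1]=[N+:9](\C)[N-:2]C1CC1.Cl[C:5]#[CH:4]>>C[N:1]1[N:9](C)[N:2](C2CC2)[C:5](Cl)=[CH:4]1`

`C/[N:1]=[N+:9](\C)[N-:2]C(=O)C(F)(F)F.Cl[C:5]#[CH:4]>>C[N:1]1[N:9](C)[N:2](C(=O)C(F)(F)F)[C:5](Cl)=[CH:4]1`

Read from left to right, both reactions drawn here are of one class: each is a 1,3-dipolar cycloaddition of an azimine to an alkyne.

The single change between the two drawings is the group on N2. The cyclopropyl member has a three-membered carbon ring bonded there through one ring carbon; the trifluoroacetyl member has a carbonyl carbon bonded there, and that carbon carries a trifluoromethyl group. N2 is itself a reacting atom: it gains a bond, and the changed group sits right on it.

Everything else is shared. The azimine is the chain N1-N9-N2: N1 carries a methyl group and is drawn double-bonded to N9, N9 carries a second methyl group and the formal plus charge, and N2 has the formal minus charge. The partner in both reactions is chloroacetylene, with chlorine on C5 and hydrogen on C4.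

Two bonds form, N1-C4 and N2-C5, tying the two ends of the chain to the two alkyne carbons. Nothing is drawn as breaking: N1-N9 drops to a single bond, and C4-C5 drops to a double bond. Each product is a neutral ring of five atoms, N1, N9, N2, C5 and C4, with methyl groups on N1 and N9, chlorine on C5, hydrogen on C4, and the member's own group on N2.

The barriers are told in electronic energy, all of them at B3LYP-D3(BJ)/def2-SVP; a gap is called only where it is larger than 1.0 kcal/mol; both members' barriers are counted from the separated molecules; each structure is the one optimised in the gas phase, and the solvent model is laid on it by a single point. The barriers in the gas phase are 10.7 kcal/mol for the cyclopropyl member and 8.3 kcal/mol for the trifluoroacetyl member, a gap of 2.4 kcal/mol with the trifluoroacetyl member as the lower. In a conductor-like polarizable continuum model of toluene the calculation gives 12.3 kcal/mol for the cyclopropyl member and 10.6 kcal/mol for the trifluoroacetyl member: the trifluoroacetyl member has the lower one, by 1.7 kcal/mol. Set against the gas phase, the conductor-like model of toluene moves the cyclopropyl member's barrier by +1.6 kcal/mol and the trifluoroacetyl member's by +2.3 kcal/mol; with its sign, as the trifluoroacetyl member's barrier less the cyclopropyl member's, the gap reads -2.4 kcal/mol and then -1.7 kcal/mol: a move of 0.7 kcal/mol. With 532 pairs of 359 reactions of this class counted, barriers move by 2.0 kcal/mol in the median, gaps by 0.6 kcal/mol, each taken without its sign; in eight of ten pairs the gap moves by 1.2 kcal/mol at most; among the 355 pairs with a called gap in the gas phase the order is the same in the conductor-like model of toluene for 325, the other way round for 2 and too close to call for 28; the count holds this pair too. Should a further pair of this class come up, the estimate of the gap in the conductor-like model of toluene is the gap in the gas phase, to within 1.2 kcal/mol in eight cases of ten; a single barrier is another matter: its median move, 2.0 kcal/mol, is at least twice the gap's, 0.6 kcal/mol; these numbers leave aside how near the continuum model comes to the truth. Worked on this pair: a move of 0.7 kcal/mol, within the 1.2 kcal/mol that eight of ten keep; the pair's order holds: the trifluoroacetyl member has the lower barrier in the gas phase and in the conductor-like model of toluene.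

How often such an estimate holds was counted on some computed cases of the class; for further cases it may hold less often.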